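On the left of `COC(=O)C[N+:5](=[CH2:9])[O-:7].CO[C:1](C)=[CH2:8]>>COC(=O)C[N:5]1[CH2:9][CH2:8][C@:1](C)(OC)[O:7]1`, N5 carries O7, the methylene end C9 and a short arm that ends in the ester group. On the alkene, C1 carries a methoxy group and a methyl group and stands double-bonded to the methylene end C8. Two bonds form, C9-C8 and O7-C1. C9-N5 drops to a single bond, and C8-C1 drops to a single bond. The product holds a five-membered ring of N5, C9, C8, C1 and O7. As drawn, from left to right, this step is a 1,3-dipolar cycloaddition of a nitrone to an alkene.

The forecaster reasoned that the unsubstituted end C9 should be reactive. It expected the ester group on the nitrogen arm to lower the dipole's orbitals mildly. The forecaster thought that the methoxy group should push electron density onto C8. The forecaster judged that these advantages should be set against the cost of forming a quaternary centre at C1. The forecaster expected two new sigma bonds in a five-membered ring to make the step strongly exothermic. It reasoned that the lost stabilisation of the enol ether should temper this slightly.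

For the energies that follow, unless the sentence names something else, read every energy as electronic energy at ωB97M-V/def2-TZVP on geometries from B3LYP-D3(BJ)/def2-SVP in the gas phase and every barrier as measured from the separated molecules. The calculation gives a barrier of 10.4 kcal/mol in electronic energy above the separated molecules at ωB97M-V/def2-TZVP//B3LYP-D3(BJ)/def2-SVP in the gas phase. On the barrier, the blind forecast of 13.0 kcal/mol for the barrier in electronic energy above the separated molecules at ωB97M-V/def2-TZVP//B3LYP-D3(BJ)/def2-SVP in the gas phase turned out 2.6 kcal/mol too high.

The same saddle point can be quoted in other kinds of energy. A first correction yields a barrier of 12.2 kcal/mol in electronic energy with zero-point energy above the separated molecules at ωB97M-V/def2-TZVP//B3LYP-D3(BJ)/def2-SVP in the gas phase. Enthalpy comes next, with a barrier of 11.4 kcal/mol in enthalpy above the separated molecules at ωB97M-V/def2-TZVP//B3LYP-D3(BJ)/def2-SVP in the gas phase. The step to free energy brings a barrier of 26.4 kcal/mol in free energy (harmonic, 1 atm) above the separated molecules at ωB97M-V/def2-TZVP//B3LYP-D3(BJ)/def2-SVP in the gas phase. The treatment of low modes after Grimme gives each vibration an entropy between that of a harmonic oscillator and that of a free rotor, closer to the rotor the softer the vibration, while zero-point energy and enthalpy stay harmonic. That treatment leads to a barrier of 26.5 kcal/mol in free energy (low modes after Grimme, 1 atm) above the separated molecules at ωB97M-V/def2-TZVP//B3LYP-D3(BJ)/def2-SVP in the gas phase. Moving to the other standard state yields a barrier of 24.5 kcal/mol in free energy (harmonic, 1 M) above the separated molecules at ωB97M-V/def2-TZVP//B3LYP-D3(BJ)/def2-SVP in the gas phase and a barrier of 24.6 kcal/mol in free energy (low modes after Grimme, 1 M) above the separated molecules at ωB97M-V/def2-TZVP//B3LYP-D3(BJ)/def2-SVP in the gas phase.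

Turning to the level of theory, keeping the structures of the saddle point and of the minima on both sides as B3LYP-D3(BJ)/def2-SVP gave them, the barrier in electronic energy above the separated molecules in the gas phase is 2.8 kcal/mol at B3LYP-D3(BJ)/def2-SVP, 3.0 kcal/mol at PBE0-D3(BJ)/def2-SVP, 6.3 kcal/mol at ωB97X-D/def2-SVP and 10.4 kcal/mol at ωB97M-V/def2-TZVP. Set against B3LYP-D3(BJ)/def2-SVP, PBE0-D3(BJ)/def2-SVP//B3LYP-D3(BJ)/def2-SVP moves the barrier, counted from the separated molecules, by 0.2 kcal/mol: the two values count as about the same; both barriers are in electronic energy in the gas phase. In the same comparison, set against B3LYP-D3(BJ)/def2-SVP, ωB97X-D/def2-SVP//B3LYP-D3(BJ)/def2-SVP raises the barrier, counted from the separated molecules, by 3.5 kcal/mol; both barriers are in electronic energy in the gas phase.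

The step ends with a -37.0 kcal/mol reaction energy in electronic energy between the minima at the two ends of the path at ωB97M-V/def2-TZVP//B3LYP-D3(BJ)/def2-SVP in the gas phase. The same two ends show a -30.3 kcal/mol reaction energy in electronic energy between the minima at the two ends of the path at B3LYP-D3(BJ)/def2-SVP in the gas phase. The separated sides show a -40.8 kcal/mol reaction energy in electronic energy between the separate, relaxed molecules of the two sides at ωB97M-V/def2-TZVP//B3LYP-D3(BJ)/def2-SVP in the gas phase. The blind forecast of -30.0 kcal/mol for the reaction energy in electronic energy between the separate, relaxed molecules of the two sides at ωB97M-V/def2-TZVP//B3LYP-D3(BJ)/def2-SVP in the gas phase turned out 10.8 kcal/mol too high.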